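Student: What becomes of this bridged ester when carbon dioxide leaves, and how does the path run?

Tutor: Let us start at the reactant end of the path, with the molecule `O=[C:1]1[C@@H:7]2[CH:3]=[CH:6][C@H:2]([O:8]1)[CH:4]=[C:11]2c1ccco1`. Read it atom by atom. C1 is the carbonyl carbon of an ester; it is joined to its carbonyl oxygen, to C7 and to O8. O8 in turn is joined to C2. C7 and C2 are the two bridgeheads, and three bridges of two atoms each run between them. One bridge is C1 and O8. The second is C3 and C6, joined by a double bond. The third is C11 and C4, also joined by a double bond, and C11 carries the furan ring. Each bridgehead bears one hydrogen, and so do C3, C6 and C4. C11 bears none. The two bonds that tie the bridge of C1 and O8 to the rest are C7-C1 and C2-O8.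

Now the change as drawn: `O=[C:1]1[C@@H:7]2[CH:3]=[CH:6][C@H:2]([O:8]1)[CH:4]=[C:11]2c1ccco1>>O=[C:1]=[O:8].c1coc(-[c:11]2[cH:7][cH:3][cH:6][cH:2][cH:4]2)c1`. As drawn, from left to right, this step is a retro-Diels-Alder loss of carbon dioxide from the bicyclic adduct of a 2-pyrone and an alkyne. Two bonds break, C7-C1 and C2-O8. C1-O8 rises to a double bond, and C1 and O8 leave with the carbonyl oxygen as `O=C=O`. The carbon ring that remains, with the furan still on C11, is the benzene ring of `c1ccc(-c2ccco2)cc1`. Two things remain open: the height of the climb and the timing of those two bonds. Both come up along the way.

A word on conventions. The level is B3LYP-D3(BJ)/def2-SVP in the gas phase and the energies are given in electronic energy, unless something else is named; a barrier is counted from the minimum at the reactant end of the path. Charges are IAO charges and bond orders are Wiberg bond orders in the IAO basis.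

Watch C7-C1 and C2-O8: 25% into the stretch of the path in which the bonds change, the electronic energy at B3LYP-D3(BJ)/def2-SVP in the gas phase stands at 12.3 kcal/mol above the minimum at the reactant end of the path; C7-C1 is 1.66 Å long (bond order 0.76), C2-O8 is 1.85 Å long (0.56).

Where does the transition state lie? The transition state comes at 34% of the stretch of the path in which the bonds change. How far have the bonds come there? Judged by how far the bond changes have come at the transition state, 37% on average (under 40% early, over 60% late), the transition state is early; the per cent of the stretch says where it lies on the way, which is another measure. How high is this saddle point? In the calculation it carries a barrier of 13.3 kcal/mol in electronic energy above the minimum at the reactant end of the path at B3LYP-D3(BJ)/def2-SVP in the gas phase. Beside that stands a barrier of 18.3 kcal/mol in electronic energy above the minimum at the reactant end of the path at ωB97M-V/def2-TZVP//B3LYP-D3(BJ)/def2-SVP in the gas phase.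

Do C7-C1 and C2-O8 change together, or one after the other? Along the path C2-O8 changes before C7-C1. At the transition state, C7-C1 is less advanced than C2-O8. C2-O8 reaches half of its change at 34% of the stretch of the path in which the bonds change, and C7-C1 reaches half of its change at 52% of that stretch. The path has a single stage.

Back at C7-C1 and C2-O8, 96% into the stretch of the path in which the bonds change, the electronic energy at B3LYP-D3(BJ)/def2-SVP in the gas phase stands at 25.5 kcal/mol below the minimum at the reactant end of the path; C7-C1 is 2.35 Å long (bond order 0.09), C2-O8 is 2.39 Å long (0.02). At 96% of that stretch the path is not yet at its end: the energy there lies 27.6 kcal/mol above the minimum at the product end of the path. The whole step has a reaction energy in electronic energy between the minima at the two ends of the path at B3LYP-D3(BJ)/def2-SVP in the gas phase that comes to -53.1 kcal/mol.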